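Notes to self on the ring opening of `O[C@H]1C[C@H:7]2[O:4][C@@H:1]12`. Start with what is drawn. The reactant is a four-membered carbon ring fused to a three-membered ring that contains O4. C1 and C7 are the two carbons shared by both rings, and O4 bridges them. C1 carries H1 and sits next to the carbon that bears the hydroxyl group. C7 carries a hydrogen of its own and sits next to the ring methylene. With labels the step is `O[C@H]1C[C@H:7]2[O:4][C@@H:1]12>>O[C@H]1C[CH2:7][O+:4]=[C-:1]1`.

Reading the two sides against each other: C7-C1 breaks, C1-H1 breaks, and C7-H1 forms. O4 stays bonded to both carbons, so the product `O[C@@H]1[C-:1]=[O+:4][CH2:7]C1` is a single five-membered ring made of O4, C7, the methylene, the hydroxyl-bearing carbon and C1. C1 ends up with only two neighbours and a formal negative charge, next to a formally positive O4. The three reacting atoms C1, H1 and C7 form a ring of three atoms in the transition state.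

What would one say from the drawings alone? The forecaster reasoned that the fusion bond should stretch ahead of everything else, since it belongs to both small rings. It pictured C7 turning cation-like next to oxygen, and it thought that only then would H1 have a reason to move across as a hydride. So the forecaster expected one transition state but a path in two stages, rupture and then the shift. The forecaster judged the product to be a high-energy divalent carbon species, so the step should be strongly uphill and the transition state should lie late. For the height, the forecaster argued that giving up a carbon-carbon and a carbon-hydrogen bond would be costly, though it thought the opening of the small rings would give some of that back.

Now walk the path. Conventions to fix beforehand: barriers are counted from the minimum at the reactant end of the path; unless something else is named they are given in electronic energy, in the gas phase, at B3LYP-D3(BJ)/def2-SVP. Also, the bond orders are of Wiberg's kind, in the IAO basis.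

The thing to look at on the way up is where H1 stands between its two carbons and how long the fusion bond is. In the calculation, 27% into the stretch of the path in which the bonds change, the electronic energy at B3LYP-D3(BJ)/def2-SVP in the gas phase stands at 55.1 kcal/mol above the minimum at the reactant end of the path; C7-H1 is 1.56 Å long (bond order 0.15), C1-H1 is 1.18 Å long (0.75), C7-C1 is 1.75 Å long (0.75).

Next stop is the top of the profile, with the same three bonds to check. There, 53% into that stretch the energy stands at 66.5 kcal/mol; C7-H1 is 1.25 Å long (bond order 0.55), C1-H1 is 1.47 Å long (0.33), C7-C1 is 1.80 Å long (0.46).

That top corresponds to a 66.5 kcal/mol barrier in electronic energy above the minimum at the reactant end of the path at B3LYP-D3(BJ)/def2-SVP in the gas phase. Single points on the same geometries give a 63.9 kcal/mol barrier in electronic energy above the minimum at the reactant end of the path at ωB97M-V/def2-TZVP//B3LYP-D3(BJ)/def2-SVP in the gas phase.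

On the height: the blind forecast of 50.0 kcal/mol for the barrier in electronic energy above the minimum at the reactant end of the path at B3LYP-D3(BJ)/def2-SVP in the gas phase came out 16.5 kcal/mol too low.

On the position of the top: the blind forecast that the transition state would be late holds: judged by how far the bond changes have come, the transition state is late.

Do the three bonds go in separate phases? On the shape of the path: the forecast that the path would run in two stages does not hold: along the path the bonds change in one stage.

On the sequence: the forecast that C7-C1 would change before C7-H1 along the path has the numbers leaning for it: they put C7-C1 ahead on the way up, though not by enough on every measure for a firm call, and at the top the two are about level.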